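In `CC[N+:7](=[CH2:4])[O-:9].C[C:5]#[C:1]CC#N>>CC[N:7]1[CH2:4][C:1](CC#N)=[C:5](C)[O:9]1`, the nitrogen N7 carries an ethyl group and O9, and C4 on that nitrogen is a methylene end with two hydrogens. Across the alkyne, C5 carries a methyl group, and C1 carries a methylene that bears the cyano group. As drawn, from left to right, this step is a 1,3-dipolar cycloaddition of a nitrone to an alkyne.

Where do the formal charges stand? In the nitrone, N7 carries the positive charge and O9 the negative one. The alkyne has none.

Which bonds are new? C4-C1 forms between the methylene end of the nitrone and the alkyne carbon next to the methylene that bears the cyano group. O9-C5 forms between the oxygen of the nitrone and the alkyne carbon with the methyl group.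

What becomes of the multiple bonds? C4-N7 drops to a single bond. C1-C5, a triple bond in the alkyne, is a double bond in the product.

What does the product contain? `CC[N:7]1[CH2:4][C:1](CC#N)=[C:5](C)[O:9]1` has a ring of five atoms: N7, C4, C1, C5 and O9. N7 and O9 are neutral there.

The zero of every barrier is the separated molecules; every structure stays as optimised in the gas phase; a solvent model changes the energy alone; barriers are told in electronic energy, at B3LYP-D3(BJ)/def2-SVP. This step's barrier stands at 6.6 kcal/mol in the gas phase and at 9.0 kcal/mol in a conductor-like polarizable continuum model of toluene; that makes a shift of +2.4 kcal/mol. Looking at all 474 counted steps of this class, the median of the shifts is +2.1 kcal/mol, and +1.3 kcal/mol to +2.7 kcal/mol is the span of eight in ten; this step, itself counted, lies within that span. Should a further step of the class come up, the estimate of the barrier in the conductor-like model of toluene is the value in the gas phase plus 2.1 kcal/mol; the margin that goes with the estimate is 0.8 kcal/mol (so far does the span reach from its median); the margin is as wide as the shift scatters in the class and says nothing of a model's accuracy. Taking this step as the case, 6.6 kcal/mol plus 2.1 kcal/mol is 8.7 kcal/mol; the calculation in the conductor-like model of toluene gives 9.0 kcal/mol, so that 0.3 kcal/mol lies between the two, inside the margin; with nothing added the gap would be 2.4 kcal/mol.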